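The bonds to make and break, by their atom labels, come straight off the drawing: `CC[N:3]=[N+:1]=[N-:2].COC(=O)CC[C:8]#[CH:6]>>CC[n:3]1[n:1][n:2][c:8](CCC(=O)OC)[cH:6]1`. The azide is ethyl azide, a chain of three nitrogens in the order N3, N1, N2, with the ethyl group on N3, a formal positive charge on the central N1 and a formal negative charge on the terminal N2. The alkyne carries a methyl ester: C6 is the terminal carbon of the triple bond and bears its hydrogen, while C8 is the inner carbon, joined to two methylene groups that lead to the ester group. Two bonds form, N3-C6 and N2-C8, each joining an end of the azide chain to a carbon of the triple bond, and no bond breaks outright. N3-N1 and N1-N2, both drawn double in the azide, become ring bonds, as does C6-C8, drawn triple in the alkyne. The product holds a new ring of five atoms, three nitrogens and two carbons. In it N3 bears the ethyl group, C6 its hydrogen and C8 the ester chain.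

Of this reaction's class 37 reactions are computed by us and summarised on a card (the numbers of one class's reactions, counted together); each is, as drawn, a 1,3-dipolar cycloaddition of an azide to an alkyne; these reactions all pair an azide with a terminal alkyne; of each the card counts the path that bonds the substituted carbon of the alkyne to the terminal nitrogen of the azide. From one of the card's reactions to the next the group on the azide's nitrogen and the group on the methylene carbon beside a terminal triple bond change; nothing else that is drawn differs among them. A barrier counts from the separated molecules; all energies are electronic, at ωB97M-V/def2-TZVP//B3LYP-D3(BJ)/def2-SVP in the gas phase. Half of the card's barriers lie under 19.4 kcal/mol, half over it; the middle eight tenths reach from 17.6 kcal/mol to 20.5 kcal/mol. Estimating each member by the median of all the others gives a mean absolute error of 0.8 kcal/mol, and 89% of the members come out within two kcal/mol. Estimated from the other members alone, this reaction's barrier is 19.4 kcal/mol. This reaction's barrier from the calculation itself is 19.4 kcal/mol. Held against the range that eight in ten of the card's barriers fill, this barrier lies inside it. Estimate and calculation agree to the tenth, where the card's mean error is 0.8 kcal/mol. At the saddle point, the card has N3-C6 between 2.15 Å and 2.21 Å in eight of ten reactions and estimates 2.18 Å; calculated: 2.14 Å; the card has N2-C8 between 2.17 Å and 2.24 Å in eight of ten reactions and estimates 2.20 Å; calculated: 2.24 Å. The estimate has the two forming bonds equally long to within 0.03 Å; in the calculation N2-C8 is the longer.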